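Start with the drawn ring, `O=c1o[c:5](C(F)(F)F)[cH:3][cH:2][cH:9]1` in one reaction and `O=c1o[c:5](-c2ccccc2)[cH:3][cH:2][cH:9]1` in the other: six ring atoms, one of them oxygen, with a carbonyl group next to that oxygen. The two rings differ in a single place. C5 carries a trifluoromethyl group in the first and a phenyl group in the second, and C9 carries a hydrogen in both. The molecule that meets the ring is the same each time, `OC[C:4]#[CH:1]`, with a hydroxymethyl group on C4 and a hydrogen on C1.

The trifluoromethyl reaction as drawn is `O=c1o[c:5](C(F)(F)F)[cH:3][cH:2][cH:9]1.OC[C:4]#[CH:1]>>O=C1O[C@:5]2(C(F)(F)F)[CH:3]=[CH:2][C@H:9]1[C:4](CO)=[CH:1]2`, and the phenyl reaction makes the matching product. Two bonds form, C9-C4 and C5-C1. C2-C3 rises to a double bond, C2-C9 and C3-C5 drop to single bonds, and C4-C1 drops to a double bond. The changed group sits directly on C5, an atom that gains a bond. What does swapping that group do to the barrier? Does the new bond at C5 look different between the two transition states, and what about the new bond at C9, which carries no changed group?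

For the energies, energies are given in electronic energy at ωB97M-V/def2-TZVP//B3LYP-D3(BJ)/def2-SVP in the gas phase, unless something else is named, and a barrier is counted from the separated molecules. On the swap itself, from the trifluoromethyl member to the phenyl member the barrier in electronic energy above the separated molecules at ωB97M-V/def2-TZVP//B3LYP-D3(BJ)/def2-SVP in the gas phase goes up by 1.1 kcal/mol, from 20.0 kcal/mol to 21.1 kcal/mol.

Now the transition states. The group stands on C5. The bond to ask about next is C5-C1. In this pair, C5-C1 at the transition state of the trifluoromethyl member, 2.14 Å, is shorter than that bond at the transition state of the phenyl member, 2.19 Å. For the bond changes, the bond orders are of Wiberg's kind, in the IAO basis, at B3LYP-D3(BJ)/def2-SVP. How far has this bond come? Here the share of its change in bond order that C5-C1 has made at the transition state of the trifluoromethyl member, 37%, and that at the transition state of the phenyl member, 36%, are about the same.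

Then comes C9-C4, the new bond at the ring atom with the hydrogen. C9-C4 at the transition state of the trifluoromethyl member, 2.34 Å, is longer than that bond at the transition state of the phenyl member, 2.21 Å, and the share of its change in bond order that C9-C4 has made at the transition state of the phenyl member, 34%, is larger than that at the transition state of the trifluoromethyl member, 28%. Reading one member at a time, C9-C4 at the transition state of the trifluoromethyl member, 2.34 Å, is longer than C5-C1, 2.14 Å, while C9-C4 at the transition state of the phenyl member, 2.21 Å, and C5-C1, 2.19 Å, are about the same. As for the place on the path, the transition state is early in both members.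

Where does the step end? The reaction energy in electronic energy between the separate, relaxed molecules of the two sides at ωB97M-V/def2-TZVP//B3LYP-D3(BJ)/def2-SVP in the gas phase for the phenyl member, -38.2 kcal/mol, is higher than that for the trifluoromethyl member, -43.9 kcal/mol. For a second reading of the two barriers, the barrier in electronic energy above the separated molecules at B3LYP-D3(BJ)/def2-SVP in the gas phase for the trifluoromethyl member, 15.8 kcal/mol, is lower than that for the phenyl member, 18.0 kcal/mol.

Does the C9-C4 distance at the transition state go along with the barrier in this pair?

In this pair the lower barrier in electronic energy above the separated molecules at ωB97M-V/def2-TZVP//B3LYP-D3(BJ)/def2-SVP in the gas phase goes with the longer C9-C4 distance at the transition state.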